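Let us start with what sits where in `C/[CH:5]=[C:6](O)\N=[C:3](\N)[O:8]N`. C5 is the alkene carbon that carries the methyl group, and its double-bond partner C6 carries a hydroxyl group and the imine nitrogen. That nitrogen is doubly bonded to C3, and C3 holds an amino group and O8, the oxygen of the aminooxy group. The product on the board is `C[CH:5]([O:8]N)[C:6]1(O)N=[C:3]1N`.

We read the changes off the two drawings. C3-O8 breaks, so the aminooxy group leaves C3. C5-O8 forms, so the same oxygen arrives at the methyl-bearing carbon. C3-C6 forms, and with the nitrogen that already links these two carbons a three-membered ring closes in the product. C6-C5 drops to a single bond. At the saddle point the reacting atoms C3, C6, C5 and O8 form a ring of four atoms.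

The saddle point and the minima on both sides were optimised at B3LYP-D3(BJ)/def2-SVP; the other levels are single points on those geometries. Our ground rule for the energies: what follows is electronic energy at B3LYP-D3(BJ)/def2-SVP in the gas phase wherever nothing else is named, with each barrier counted from the minimum at the reactant end of the path.

Two questions go on the board. How high is the barrier for this migration with ring closure? And how does that number move when we change the level while keeping the geometries?

We take the shifts before the barriers, starting with the level that keeps the basis set. The calculation gives that, in electronic energy in the gas phase, the change from B3LYP-D3(BJ)/def2-SVP to B3LYP/def2-SVP//B3LYP-D3(BJ)/def2-SVP moves the barrier, counted from the minimum at the reactant end of the path, by 0.5 kcal/mol, which counts as about the same. Then comes the remaining level, and here the calculation gives that, in electronic energy in the gas phase, the change from B3LYP-D3(BJ)/def2-SVP to ωB97M-V/def2-TZVP//B3LYP-D3(BJ)/def2-SVP raises the barrier, counted from the minimum at the reactant end of the path, by 3.4 kcal/mol.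

Now the barriers themselves, in the same order of levels. The calculation finds that, on the geometries optimised at B3LYP-D3(BJ)/def2-SVP, the saddle point's and those of the minima on both sides, the barrier in electronic energy above the minimum at the reactant end of the path in the gas phase comes to 87.9 kcal/mol at B3LYP-D3(BJ)/def2-SVP, 88.4 kcal/mol at B3LYP/def2-SVP and 91.3 kcal/mol at ωB97M-V/def2-TZVP.

That leaves the energy between the two ends of the path. For the geometry's own level the calculation gives a reaction energy in electronic energy between the minima at the two ends of the path at B3LYP-D3(BJ)/def2-SVP in the gas phase that comes to 32.6 kcal/mol. Next we have a reaction energy in electronic energy between the minima at the two ends of the path at B3LYP/def2-SVP//B3LYP-D3(BJ)/def2-SVP in the gas phase that comes to 32.5 kcal/mol. For the remaining level the calculation gives a reaction energy in electronic energy between the minima at the two ends of the path at ωB97M-V/def2-TZVP//B3LYP-D3(BJ)/def2-SVP in the gas phase that comes to 27.6 kcal/mol.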